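In `C1C[N+:1]([O-:3])=[CH:6]C1.C[N:8]=[CH2:7]>>C[N:8]1[C@@H:6]2CCC[N:1]2[O:3][CH2:7]1`, ring methylene groups sit next to both C6 and N1 of the left-hand molecule, a methyl group sits on N8 of the other, and C7 carries two hydrogens. The step drawn here, read from left to right, is a 1,3-dipolar cycloaddition of a nitrone to an imine.

The nitrone is a five-membered ring of N1, C6 and three methylene carbons. N1 is drawn with a positive charge and bears O3, which is drawn with a negative charge. N1 is double-bonded to C6, and C6 bears one hydrogen. The nitrone offers C6 and O3 as its two ends, joined through N1. The imine is an open chain: N8 is double-bonded to C7, a methylene end, and the pair N8 and C7 are its two ends.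

Two bonds form. C6-N8 joins the ring carbon of the nitrone to the imine nitrogen, and O3-C7 joins the nitrone oxygen to the imine carbon. In the same step C6-N1 drops to a single bond, and N8-C7 drops to a single bond. The three methylene carbons of the nitrone ring and the methyl group on N8 have no bond that changes. At the saddle point the reacting atoms form a ring of five atoms, and the shape is endo.

The product holds a new five-membered ring of N1, O3, C7, N8 and C6, and this ring shares N1 and C6 with the starting ring. C6 is now a stereocentre bearing one hydrogen, N1 and O3 carry formal charges of zero, and C7 is a methylene between O3 and N8.

Both barriers are electronic energies in the gas phase, counted from the separated molecules, on geometries from B3LYP-D3(BJ)/def2-SVP. From B3LYP/def2-SVP to B3LYP-D3(BJ)/def2-SVP this step's barrier goes from 13.7 kcal/mol to 6.3 kcal/mol: by -7.4 kcal/mol. Among the 47 steps of its class computed alike the median move is -8.0 kcal/mol; between -8.9 kcal/mol and -6.7 kcal/mol lie eight of ten: this step lies inside that span. The barrier at B3LYP/def2-SVP with the class's median added came within 1.3 kcal/mol of the barrier at B3LYP-D3(BJ)/def2-SVP in eight of ten or more of these steps: allow for as much on a next step of the class. For this step too the sum came within the allowance: 5.7 kcal/mol, 0.6 kcal/mol from its barrier at B3LYP-D3(BJ)/def2-SVP; taken as it is, the barrier at B3LYP/def2-SVP misses that at B3LYP-D3(BJ)/def2-SVP by 7.4 kcal/mol; this step is itself among the 47 steps counted.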